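The forecaster could see the two drawn structures, the list of bonds that change, and the method that was to be used. It could see no geometry, no energy and no bond order. The reactant is `C=[C:5]([OH:9])[C:7](N)=[C:4](C)C` and the product is `C=[C:5]=[C:7](N)[C:4](C)(C)[OH:9]`.

Read off the drawings, the hydroxyl group sits on C5 in the reactant and on C4 in the product. C5-O9 breaks and C4-O9 forms. C7 carries the amino group and stands between the two carbons. C7-C4 drops to a single bond, and C7-C5 rises to a double bond. C4 bears two methyl groups, and C5 bears the methylene end, so in the product C5 is the middle carbon of an allene. The four reacting atoms, C4, C7, C5 and O9, form a four-membered ring at the transition state.

The forecaster reasoned that a hydroxyl oxygen bridging the two outer carbons of a three-carbon unit would need a tight four-membered arrangement. It reasoned that the oxygen has no low-lying orbital to ease the shift, and that the three-carbon fragment would have to twist. The climb was expected to be costly on those grounds. The forecaster thought the amino group on C7 would steady positive character at C5 and C4, and that the two methyl groups would do the same at C4. It judged that these substituents would change the cost only mildly. The forecaster assumed the allene product would lie above the conjugated reactant, and it concluded that the transition state should be central. For the geometry, the forecaster pictured the oxygen bonded partially to both carbons. It expected the breaking bond to be strongly stretched, and it expected the forming bond to be slightly longer than that.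

Now the calculation, geometry to begin with. The saddle point shows 1.81 Å for C4-O9 and 1.70 Å for C5-O9 at the transition state. A word on definitions: bond orders are Wiberg bond orders in the IAO basis and charges are IAO charges, at B3LYP-D3(BJ)/def2-SVP on the data set's geometries. With that said, the calculation gives a C4-O9 bond order of 0.54 at the transition state and a C5-O9 bond order of 0.58. On how far each has come: C4-O9 has made 56% of its change in bond order, and C5-O9 has made 45% of its change in bond order. The carbon frame shows a C7-C4 bond order of 1.10 and a C7-C5 bond order of 1.49. The charges come out as -0.48 e on O9, 0.25 e on C4 and 0.15 e on C5.

Next the question of height. For the energies, what follows is electronic energy at B3LYP-D3/TZVP in the gas phase wherever nothing else is named, with each barrier counted from the reactant as the data set optimised it on its own. Bond orders and charges are ours, at B3LYP-D3(BJ)/def2-SVP on the geometries of the RGD1 data set; the energies are that set's own, at B3LYP-D3/TZVP; the set assigned the saddle point to this reaction with a trained classifier, and it reports no path followed from it at a DFT level. The calculation gives a 75.4 kcal/mol barrier in electronic energy at B3LYP-D3/TZVP in the gas phase (above the reactant as the data set optimised it on its own). Between the two sides it gives a reaction energy of 14.2 kcal/mol in electronic energy at B3LYP-D3/TZVP in the gas phase (between the molecules of the two sides, each as the data set optimised it on its own). For the way back it gives a 61.2 kcal/mol reverse barrier in electronic energy at B3LYP-D3/TZVP in the gas phase (above the product as the data set optimised it on its own).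

Then the verdicts, item by item. On the barrier: the blind forecast of 52.0 kcal/mol for the barrier in electronic energy at B3LYP-D3/TZVP in the gas phase (above the reactant as the data set optimised it on its own) came out 23.4 kcal/mol too low. On the look of the transition state: the blind forecast that the transition state would be central holds: this is a central transition state. On the forming bond: the blind forecast of 2.10 Å for C4-O9 at the transition state came out 0.29 Å too long. On the breaking bond: the forecast of 2.00 Å for C5-O9 came out 0.30 Å too long.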